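`C[C@@H](C(=O)O)c1ccc([C@@H:5](c2ccc(F)cc2)[N:3]2[CH2:2][CH2:7][CH:6]([C:8](F)(F)F)[CH2:1][CH2:4]2)c(-c2ccc(C(F)(F)F)cc2)c1`

Start at the carboxylic acid, whose carbon sits on a carbon that also carries a methyl group. From there you step onto a benzene ring. Walk around that ring and you meet a further benzene ring, with a trifluoromethyl group at its far end, and beside it the carbon C5. C5 carries a fluorophenyl ring, its own hydrogen and N3. N3 is your way into the saturated ring, and from there you go round through C2, C7, C6, C1 and C4 back to N3. C6 holds C8, the carbon of another trifluoromethyl group. What moves here? No bond forms or breaks: this is a piperidine ring moving out of its chair. The moving part, C4-C1-C6-C7-C2-N3, is that whole ring, with C5 and C8 hanging from it. Which chair do you begin in? The chair is the one in which C8 on C6 is equatorial and C5 on N3 is axial. A chair with an axial group need not be the lower of the ring's two chairs.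

The forecaster looked at this drawing and began from the ordinary saturated amine ring, which paid a familiar toll to pass through the half-chair and had a twist form some way above its chair. This chair, the forecaster reasoned, was not a relaxed one: the aryl groups on C5 pressed on the axial hydrogens at C1 and C7 across the ring, the crowded aryl made that worse, and the start was pushed up while the ring flattened near N3. Leaving the chair was thought to release much of that crowding, as C5 could swing to a pseudo-equatorial place on the twist form, with part of the climb already paid for and both the barrier and the end brought down. The forecaster also judged that N3 changed its pyramidal shape cheaply and that torsions around it were softer than those around carbon, which made a half-chair centred near N3 cheaper. C8 on C6 was taken for a spectator that stayed pseudo-equatorial, adding little beyond a mild dislike of forms placing it near a bow position. The aryl groups beside C5 were pictured rotating to follow the ring and perhaps gaining some dispersion contact. The forecaster therefore committed to a barrier well under the ordinary toll and an end only a short way above the start.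

Energies and geometries come from OrbMol v2, which is a neural network potential. What does the ring become on that path? From the chair the ring moves to a boat-like form. The measure is gas-phase electronic energy, from the starting form, if nothing else is said. The ring crosses a saddle point 10.4 kcal/mol above the start in electronic energy and meets a barrier of 11.1 kcal/mol in free energy at 298 K, low modes after Grimme. The path began from a single initial conformer. The guess of 8.5 kcal/mol for the barrier in electronic energy proved 1.9 kcal/mol too low. The potential aims to copy ωB97M-V/def2-TZVPD. What does the top look like? The ring's puckering amplitude reads 0.58 Å at the top, against 0.56 Å in the chair and 0.70 Å in the boat-like form. At the top the sum of the three bond angles at N3 comes to 337°; it is about 335° in the chair and about 340° in the boat-like form. Where does the step finish? The step ends 7.4 kcal/mol above its start in electronic energy. In free energy at 298 K the end lies at 7.3 kcal/mol against the start. That leaves 3.0 kcal/mol in electronic energy for the reverse step. The guess for the end minus the start in electronic energy, 3.0 kcal/mol, ended up 4.4 kcal/mol too low. The inverted chair lies beyond this step and was left out.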